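Before anything happens, look at what sits on and beside the reacting atoms in the drawing: `Fc1ccccc1[N+:8]([CH-:3][CH:2]=[CH2:5])=[CH2:1]>>Fc1ccccc1[N:8]1[CH:3]=[CH:2][CH2:5][CH2:1]1`. The step drawn here, read from left to right, is a 1,5-electrocyclisation of a C-vinyl azomethine ylide.

What do you see at the two ends of the reactant? C1 and C5 are both methylene ends: C1 is doubly bonded to N8, and C5 is doubly bonded to C2. What links them? C3 is singly bonded to both N8 and C2, and it carries one hydrogen and the formal negative charge. C2 also carries one hydrogen. N8 bears the formal positive charge and an aryl group, a phenyl ring with fluorine on the carbon next to the one joined to N8.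

And the other side? The product is a neutral molecule with a five-membered ring, made up of N8, C3, C2, C5 and C1, and N8 bears the aryl group. Which bond is new? C1-C5 forms, and it joins the two methylene ends. Which bonds are gone? None of the reactant's links breaks outright. What you do see is a change in drawn order: N8-C1 drops to a single bond, C2-C5 drops to a single bond, and C3-C2 rises to a double bond.

Each reaction energy is taken between the reactant and the product, each at its lowest located minimum; one set of geometries, optimised at B3LYP-D3(BJ)/def2-SVP, serves both levels; electronic energies in the gas phase are used throughout. For this step the calculation gives a reaction energy of -44.1 kcal/mol at B3LYP-D3(BJ)/def2-SVP and of -40.2 kcal/mol at B3LYP-D3(BJ)/def2-TZVP; that is a shift of +3.9 kcal/mol. For this class (124 counted steps), the median shift is +2.9 kcal/mol, with eight of ten between +2.3 kcal/mol and +3.9 kcal/mol; among those counted, this step lies at the upper end of that span. On a further step of the class, the class's rule gives that step's reaction energy at B3LYP-D3(BJ)/def2-TZVP as the one at B3LYP-D3(BJ)/def2-SVP plus 2.9 kcal/mol, usually to within 1.0 kcal/mol (how far that span reaches from its median); the margin tells how well the one level can stand in for the other in this class, not how accurate either is. This step by the rule: -44.1 kcal/mol plus 2.9 kcal/mol comes to -41.2 kcal/mol; the value computed at B3LYP-D3(BJ)/def2-TZVP is -40.2 kcal/mol; the difference, 1.0 kcal/mol, is inside the margin.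

How often such an estimate holds was counted on some computed cases of the class; for further cases it may hold less often.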